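What happens to the barrier of this ring-forming reaction when the 4-pyridyl group on the aldehyde is exchanged for a dimethylcarbamoyl group?

We can begin with the drawings alone. Here is the 4-pyridyl member as a labelled reaction: `F[C:3]([CH:6]=[CH2:8])=[CH2:7].c1cc(C[CH:9]=[O:2])ccn1>>F[C:3]1=[CH:6][CH2:8][C@@H:9](Cc2ccncc2)[O:2][CH2:7]1`. The diene `[CH2:8]=[CH:6][C:3](=[CH2:7])F` carries fluorine on C3, and its two ends are C7 and C8. The aldehyde `[O:2]=[CH:9]Cc1ccncc1` brings C9 and O2. Two bonds form, C8-C9 and C7-O2, and a ring of six atoms closes. C6-C3 rises to a double bond. C9-O2, C3-C7 and C6-C8 drop to single bonds.

Now the other member: `F[C:3]([CH:6]=[CH2:8])=[CH2:7].CN(C)C(=O)C[CH:9]=[O:2]>>CN(C)C(=O)C[C@@H:9]1[CH2:8][CH:6]=[C:3](F)[CH2:7][O:2]1`. Its diene is the same molecule, and its aldehyde is `CN(C)C(=O)C[CH:9]=[O:2]`. Look at where the exchanged group sits. On C9 stands a methylene in each member, and that methylene carries the 4-pyridyl ring in one aldehyde and the dimethylcarbamoyl group in the other. The exchanged group touches no reacting atom, and the methylene stands between it and C9.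

The forecaster reasoned that any group making the aldehyde carbonyl more electron-poor should lower the barrier. It reasoned that the methylene would attenuate the pull of the pyridine ring on that carbonyl. The forecaster expected the carbonyl of the dimethylcarbamoyl group to reach C9 more strongly through the same methylene. It argued that the polar amide should also stabilise the charge separation at the transition state. The forecaster concluded that the dimethylcarbamoyl member would have the lower barrier and put a figure on the gap.

Unless something else is named, barriers are counted from the separated molecules and given in electronic energy, in the gas phase, at ωB97M-V/def2-TZVP//B3LYP-D3(BJ)/def2-SVP. The blind forecast that the dimethylcarbamoyl member would have the lower barrier holds: the barrier in electronic energy above the separated molecules at ωB97M-V/def2-TZVP//B3LYP-D3(BJ)/def2-SVP in the gas phase for the dimethylcarbamoyl member, 26.5 kcal/mol, is lower than that for the 4-pyridyl member, 27.8 kcal/mol. On the size of the gap, the blind forecast of 1.5 kcal/mol for the gap by which the dimethylcarbamoyl member would lie below the other, both barriers taken in electronic energy above the separated molecules at ωB97M-V/def2-TZVP//B3LYP-D3(BJ)/def2-SVP in the gas phase, came out 0.2 kcal/mol too large, which counts as a hit. In the calculation, the barrier in electronic energy above the separated molecules at ωB97M-V/def2-TZVP//B3LYP-D3(BJ)/def2-SVP in the gas phase of the 4-pyridyl member lies 1.3 kcal/mol above that of the dimethylcarbamoyl member.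

Now each transition state, taken bond by bond. The exchange was made on the C9 side, and the bonds to ask about are C8-C9, which reaches C9 directly, then C7-O2, and then the charges on the four atoms that these bonds join. The charges are IAO charges and the bond orders are of Wiberg's kind, in the IAO basis, at B3LYP-D3(BJ)/def2-SVP. The two members are about the same in the C8-C9 distance, the C7-O2 distance, the charge on C8, the charge on C7, the charge on C9 and the charge on O2, all at the transition state.

Where along the path does each transition state stand? The transition state is central in both members.

And where does the step end, with the ring closed? The reaction energy in electronic energy between the separate, relaxed molecules of the two sides at ωB97M-V/def2-TZVP//B3LYP-D3(BJ)/def2-SVP in the gas phase for the dimethylcarbamoyl member, -26.8 kcal/mol, and that for the 4-pyridyl member, -27.5 kcal/mol, are about the same.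

Finally, the barrier in electronic energy above the separated molecules at B3LYP-D3(BJ)/def2-SVP in the gas phase for the dimethylcarbamoyl member, 19.8 kcal/mol, is lower than that for the 4-pyridyl member, 21.6 kcal/mol.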